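The drawing comes first: `[CH:6]#[N+:4][NH-:2].CC(=O)N(C)C[C:1]#[CH:3]>>CC(=O)N(C)C[c:1]1[nH:2][n:4][cH:6][cH:3]1`. In `[CH:6]#[N+:4][NH-:2]`, C6 and N2 each carry one hydrogen; N4 stands between them with a formal positive charge, and N2 carries the formal negative charge. In `[CH:3]#[C:1]CN(C)C(C)=O`, C3 carries one hydrogen, and C1 bears a methylene group joined to the nitrogen of the amide. Two bonds form, C6-C3 and N2-C1, and `CC(=O)N(C)Cc1ccn[nH]1` holds a ring of five atoms.

As drawn, from left to right, this step is a 1,3-dipolar cycloaddition of a nitrile imine to an alkyne.

From the structures one would expect a very reactive dipole of high energy. The forecaster reasoned that its frontier orbitals would lie close in energy to those of a simple alkyne. Only slight distortion should then be needed to reach the transition state, and the barrier above the separated molecules should be low. The forecaster reasoned that two new sigma bonds, the new ring and the loss of the dipole's high intrinsic energy would dominate the reaction energy.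

What follows is electronic energy at ωB97M-V/def2-TZVP on geometries from B3LYP-D3(BJ)/def2-SVP in the gas phase, with each barrier counted from the separated molecules, wherever nothing else is named. In the calculation, the bare count stands at a barrier of 7.6 kcal/mol above the separated molecules, in electronic energy at ωB97M-V/def2-TZVP//B3LYP-D3(BJ)/def2-SVP in the gas phase. The blind forecast of 10.0 kcal/mol for the barrier in electronic energy above the separated molecules at ωB97M-V/def2-TZVP//B3LYP-D3(BJ)/def2-SVP in the gas phase proved 2.4 kcal/mol too high.

Zero-point energy brings this to a barrier of 8.7 kcal/mol above the separated molecules, in electronic energy with zero-point energy at ωB97M-V/def2-TZVP//B3LYP-D3(BJ)/def2-SVP in the gas phase. Enthalpy comes next, with a barrier of 8.2 kcal/mol above the separated molecules, in enthalpy at ωB97M-V/def2-TZVP//B3LYP-D3(BJ)/def2-SVP in the gas phase. Free energy then stands at a barrier of 20.0 kcal/mol above the separated molecules, in free energy (harmonic, 1 atm) at ωB97M-V/def2-TZVP//B3LYP-D3(BJ)/def2-SVP in the gas phase. The treatment of low modes after Grimme gives each vibration an entropy between that of a harmonic oscillator and that of a free rotor, closer to the rotor the softer the vibration, while zero-point energy and enthalpy stay harmonic. This treatment yields a barrier of 20.5 kcal/mol above the separated molecules, in free energy (low modes after Grimme, 1 atm) at ωB97M-V/def2-TZVP//B3LYP-D3(BJ)/def2-SVP in the gas phase. The other standard state yields a barrier of 18.1 kcal/mol above the separated molecules, in free energy (harmonic, 1 M) at ωB97M-V/def2-TZVP//B3LYP-D3(BJ)/def2-SVP in the gas phase. With the low-mode treatment, it yields a barrier of 18.6 kcal/mol above the separated molecules, in free energy (low modes after Grimme, 1 M) at ωB97M-V/def2-TZVP//B3LYP-D3(BJ)/def2-SVP in the gas phase.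

The count may also start from the complex of the two partners. From this zero, the calculation yields a barrier of 13.0 kcal/mol above the complex of the two partners, in electronic energy at ωB97M-V/def2-TZVP//B3LYP-D3(BJ)/def2-SVP in the gas phase. Free energy from the same zero stands at a barrier of 15.2 kcal/mol above the complex of the two partners, in free energy (harmonic, 1 atm) at ωB97M-V/def2-TZVP//B3LYP-D3(BJ)/def2-SVP in the gas phase. The low-mode treatment yields a barrier of 14.3 kcal/mol above the complex of the two partners, in free energy (low modes after Grimme, 1 atm) at ωB97M-V/def2-TZVP//B3LYP-D3(BJ)/def2-SVP in the gas phase. As for the distance between the two zeros, counted from the complex of the two partners the barrier in electronic energy at B3LYP-D3(BJ)/def2-SVP in the gas phase is 7.1 kcal/mol higher than counted from the separated molecules. The depth of the complex is no sharp number here: in a double-zeta basis close partners borrow each other's basis functions, and that lowers both the complex and the transition state by a few kcal/mol against the separated molecules.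

The path ends with a reaction energy that comes to -107.1 kcal/mol between the minima at the two ends of the path, in electronic energy at ωB97M-V/def2-TZVP//B3LYP-D3(BJ)/def2-SVP in the gas phase. Its two ends also show a reaction energy that comes to -104.5 kcal/mol between the minima at the two ends of the path, in electronic energy at B3LYP-D3(BJ)/def2-SVP in the gas phase. The separate molecules show a reaction energy that comes to -116.6 kcal/mol between the separate, relaxed molecules of the two sides, in electronic energy at ωB97M-V/def2-TZVP//B3LYP-D3(BJ)/def2-SVP in the gas phase. The blind forecast of -78.0 kcal/mol for the reaction energy in electronic energy between the separate, relaxed molecules of the two sides at ωB97M-V/def2-TZVP//B3LYP-D3(BJ)/def2-SVP in the gas phase proved 38.6 kcal/mol too high.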